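Look at the reaction as drawn: `O=C[C:7]([CH:1]=[CH2:8])=[CH2:2].CC(=O)OC[CH:9]=[O:5]>>CC(=O)OC[C@H:9]1[CH2:8][CH:1]=[C:7](C=O)[CH2:2][O:5]1`. What sits on the reacting atoms? On the left, C7 carries an aldehyde group and is joined to C1 and C2, with C1 double-bonded to C8 and C7 double-bonded to C2. In the other reactant, C9 is the carbon of a second aldehyde, double-bonded to O5, and it carries the acetoxymethyl group.

Which bonds must change? Two bonds form, C8-C9 and C2-O5, and a six-membered ring closes around O5. C1-C7 rises to a double bond, while C8-C1, C7-C2 and C9-O5 each drop to a single bond. As drawn, from left to right, this step is a hetero-Diels-Alder reaction of a diene with a heterodienophile.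

How high should the climb be? The forecaster reasoned that the aldehyde on C7 would pull electron density out of the diene and that this would be the wrong direction for a carbonyl dienophile. It reasoned that the acetoxymethyl group would leave the other aldehyde a fairly ordinary one. The forecaster concluded that such a pair should face a high barrier. And the end of the path? The forecaster argued that a carbon-oxygen single bond replacing a strong carbon-oxygen double bond should release less energy than a carbon-carbon cycloaddition would. It thought that the aldehyde staying conjugated with the new double bond should help somewhat. The forecaster concluded that the step should release energy on balance.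

Now to the calculation. Here the level is ωB97M-V/def2-TZVP//B3LYP-D3(BJ)/def2-SVP in the gas phase, the energies are given in electronic energy and a barrier is counted from the separated molecules, unless something else is named. The calculation gives a 20.1 kcal/mol barrier at ωB97M-V/def2-TZVP//B3LYP-D3(BJ)/def2-SVP in the gas phase, in electronic energy, above the separated molecules. The blind forecast of 27.0 kcal/mol for the barrier in electronic energy above the separated molecules at ωB97M-V/def2-TZVP//B3LYP-D3(BJ)/def2-SVP in the gas phase turned out 6.9 kcal/mol too high.

What happens when you change the kind of energy? Bring in vibrations at their zero point and you reach a 22.2 kcal/mol barrier at ωB97M-V/def2-TZVP//B3LYP-D3(BJ)/def2-SVP in the gas phase, in electronic energy with zero-point energy, above the separated molecules. The enthalpy of activation is the heat you must put in at constant pressure to bring the reactants to the transition state. For this step you get a 21.4 kcal/mol barrier at ωB97M-V/def2-TZVP//B3LYP-D3(BJ)/def2-SVP in the gas phase, in enthalpy, above the separated molecules. Free energy brings a 35.1 kcal/mol barrier at ωB97M-V/def2-TZVP//B3LYP-D3(BJ)/def2-SVP in the gas phase, in free energy (harmonic, 1 atm), above the separated molecules. Treat the low modes after Grimme and you find a 36.3 kcal/mol barrier at ωB97M-V/def2-TZVP//B3LYP-D3(BJ)/def2-SVP in the gas phase, in free energy (low modes after Grimme, 1 atm), above the separated molecules. Change the standard state as well, and the two treatments stand at a 33.2 kcal/mol barrier at ωB97M-V/def2-TZVP//B3LYP-D3(BJ)/def2-SVP in the gas phase, in free energy (harmonic, 1 M), above the separated molecules and a 34.4 kcal/mol barrier at ωB97M-V/def2-TZVP//B3LYP-D3(BJ)/def2-SVP in the gas phase, in free energy (low modes after Grimme, 1 M), above the separated molecules.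

From where do you count? Take the complex as your zero and you have a 24.1 kcal/mol barrier at ωB97M-V/def2-TZVP//B3LYP-D3(BJ)/def2-SVP in the gas phase, in electronic energy, above the complex of the two partners. In free energy that zero brings a 29.7 kcal/mol barrier at ωB97M-V/def2-TZVP//B3LYP-D3(BJ)/def2-SVP in the gas phase, in free energy (harmonic, 1 M), above the complex of the two partners.

Where does the step lead? The path ends with a -23.1 kcal/mol reaction energy at ωB97M-V/def2-TZVP//B3LYP-D3(BJ)/def2-SVP in the gas phase, in electronic energy, between the minima at the two ends of the path. The step also shows a -22.7 kcal/mol reaction energy at B3LYP-D3(BJ)/def2-SVP in the gas phase, in electronic energy, between the minima at the two ends of the path. The calculation has a -32.3 kcal/mol reaction energy at ωB97M-V/def2-TZVP//B3LYP-D3(BJ)/def2-SVP in the gas phase, in electronic energy, between the separate, relaxed molecules of the two sides. The blind forecast of -18.0 kcal/mol for the reaction energy in electronic energy between the separate, relaxed molecules of the two sides at ωB97M-V/def2-TZVP//B3LYP-D3(BJ)/def2-SVP in the gas phase turned out 14.3 kcal/mol too high.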